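`C[C@H:2](c1ccccc1)/[CH:1]=[CH:3]\[CH:5]=[CH2:6]>>C/[C:2](c1ccccc1)=[CH:1]/[CH:3]=[CH:5]\[CH3:6]`

`CO[C@H:2](C)/[CH:1]=[CH:3]\[CH:5]=[CH2:6]>>CO/[C:2](C)=[CH:1]\[CH:3]=[CH:5]/[CH3:6]`

Read from left to right, both reactions drawn here are of one class: each is a [1,5]-sigmatropic hydrogen shift.

One group separates the two reactants: C2 carries a phenyl ring in the phenyl member and a methoxy group, bound through its oxygen, in the methoxy member. The rest of the skeleton is shared. Each reactant is an open chain of six carbons with two carbon-carbon double bonds, C1-C3 and C5-C6, joined by the single bond C3-C5. C6 is the methylene end of that diene. At the other end of the diene sits C2, a saturated carbon attached to C1, bearing H2 and a methyl group besides the varied group. C2 is a stereocentre in each reactant.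

In both reactions H2-C6 forms and H2-C2 breaks, so H2 ends up on C6. C2-C1 rises to a double bond, and so does C3-C5, while C1-C3 and C5-C6 each drop to a single bond. The varied group sits directly on C2, an atom of a bond that breaks, and its own bond to C2 stays intact. Each product is again an open six-carbon diene, now with methyl groups at both ends of the chain and the varied group on C2.

For either member a barrier is the height above the reactant at its lowest located minimum; the numbers compared are barriers at B3LYP-D3(BJ)/def2-SVP in the gas phase; each structure is optimised at B3LYP-D3(BJ)/def2-SVP, and the harmonic frequencies are computed on it at the same level; at 1.0 kcal/mol or less a gap counts as too close to call; for the free energies every molecule counts as an ideal gas at 1 atm and 298.15 K. The phenyl member's barrier stands at 33.3 kcal/mol and the methoxy member's at 34.0 kcal/mol in electronic energy: 0.7 kcal/mol apart, and so too close to call. In free energy, the phenyl member has a barrier of 31.2 kcal/mol and the methoxy member one of 32.4 kcal/mol; the gap is 1.2 kcal/mol, and the lower barrier is the phenyl member's. The phenyl member's barrier moves by -2.1 kcal/mol from electronic energy to free energy, the methoxy member's by -1.6 kcal/mol: the gap (the methoxy member's barrier less the phenyl member's) goes from +0.7 kcal/mol to +1.2 kcal/mol and so moves by 0.5 kcal/mol. For the 146 pairs counted in this class, which 105 reactions make up, a barrier's move has a median size of 1.7 kcal/mol, a gap's move one of 0.3 kcal/mol, and eight of ten gaps move by no more than 0.8 kcal/mol; where the gap is called in electronic energy, in 58 pairs, the order holds in free energy in 53, turns in none and is too close to call in 5; the count holds this pair too. Where a further pair of the class comes in, the gap in free energy is estimated as the gap in electronic energy, plus or minus 0.8 kcal/mol in eight cases of ten; against a gap's 0.3 kcal/mol, a barrier's own median move is 1.7 kcal/mol: twice as much or more; the 0.8 kcal/mol comes from the spread of the gaps' moves and holds nothing of the error of the harmonic treatment. This pair's own move of the gap, 0.5 kcal/mol, lies within the 0.8 kcal/mol of eight in ten; the order of the two is too close to call in electronic energy and called in free energy, with the phenyl member the lower.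

How often such an estimate holds was counted on some computed cases of the class; for further cases it may hold less often.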